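`COC(=O)[CH:1]=[N+:2]=[N-:8].c1coc([C:9]#[CH:4])n1>>COC(=O)[C@H:1]1[N:2]=[N:8][C:9](c2ncco2)=[CH:4]1`

`[CH2:1]=[N+:2]=[N-:8].c1coc([C:9]#[CH:4])n1>>c1coc([C:9]2=[CH:4][CH2:1][N:2]=[N:8]2)n1`

The two reactions shown share their class: either one, taken from left to right as drawn, is a 1,3-dipolar cycloaddition of a diazo compound to an alkyne.

One group separates the two reactions: in the methoxycarbonyl member C1 bears a methoxycarbonyl group and a hydrogen, and in the hydrogen member it bears two hydrogens. On the left-hand side of each reaction stand two molecules. One is the diazo compound, a chain of C1, N2 and N8 with a positive formal charge on N2 and a negative one on N8. The other, the same in both members, is a terminal alkyne whose triple bond joins C4, which carries a hydrogen, to C9, which carries an oxazole ring. On the right-hand side stands one molecule, with a five-membered ring of C1, N2, N8, C9 and C4. C1-C4 forms, and N8-C9 forms. C1-N2 drops to a single bond, and C4-C9 drops to a double bond. The formal charges on N2 and N8 are gone, and no pair of atoms bonded on the left-hand side is separated on the right-hand side. The methoxycarbonyl group sits on C1 on both sides, directly on an atom whose bonds change: on the right-hand side, that atom is the ring carbon between N2 and C4.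

Lower means more negative or less positive, and a lower member is named only where the two differ by more than 1.0 kcal/mol; for both members the reaction energy is taken between the separate, relaxed molecules of the two sides, right-hand side less left-hand side; neither the level nor the medium changes: each number is a reaction energy at B3LYP-D3(BJ)/def2-SVP in the gas phase; the four numbers rest on the structures optimised at B3LYP-D3(BJ)/def2-SVP, on which the harmonic frequencies are computed at the same level; the zero-point-corrected energy of a molecule is its electronic energy together with what its harmonic vibrations hold at absolute zero.

The methoxycarbonyl member has a reaction energy of -47.4 kcal/mol in electronic energy, the hydrogen member one of -57.3 kcal/mol, so that the hydrogen member lies 9.9 kcal/mol lower.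

The reaction energies in the zero-point-corrected energy are -43.2 kcal/mol (the methoxycarbonyl member) and -52.0 kcal/mol (the hydrogen member); the hydrogen member's reaction energy is the lower of the two, by 8.8 kcal/mol.

On paper, the hydrogen member's reaction forwards and the methoxycarbonyl member's backwards add up to an exchange, whose energy is the hydrogen member's reaction energy less the methoxycarbonyl member's.

As the kind of energy changes, the methoxycarbonyl member's reaction energy shifts by +4.2 kcal/mol, the hydrogen member's by +5.3 kcal/mol; with its sign, the difference is -9.9 kcal/mol before and -8.8 kcal/mol after the change, 1.1 kcal/mol apart.

For this class the count runs over 329 pairs, which draw on 315 reactions: by size, reaction energies shift by 4.7 kcal/mol in the median and differences change by 0.2 kcal/mol; eight in ten differences change by no more than 0.5 kcal/mol; for the 261 pairs that can be ranked in electronic energy, the ranking in the zero-point-corrected energy is the same in 257, reversed in none and too close to call in 4; that count includes this pair.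

In the case of one more pair from this class, estimate the difference in the zero-point-corrected energy by the one in electronic energy; eight times out of ten the two lie within 0.5 kcal/mol; the ranking is kept in 257 of 261 ranked pairs; one reaction energy alone shifts by 4.7 kcal/mol in the median, at least double the 0.2 kcal/mol of a difference; agreement between the two settings is counted; the accuracy of the harmonic treatment is a separate matter.

This pair's own difference changes by 1.1 kcal/mol between the two settings, outside the rule's 0.5 kcal/mol; the ranking is the same both times: the hydrogen member lies lower in electronic energy and in the zero-point-corrected energy.

How often such an estimate holds was counted on some computed cases of the class; for further cases it may hold less often.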